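`C1CC1[NH2+:4][BH3-:3].C/[N:9]=[CH:8]/c1ccco1`

On the nitrogen N4 of the first molecule sit a cyclopropyl group, two hydrogens, one of them H4, and the boron B3. B3 carries three hydrogens, one of them H3, and the drawing puts a formal plus charge on N4 and a formal minus charge on B3. In the second molecule, N9 bears a methyl group and is double-bonded to C8, and C8 bears one hydrogen and a furan ring, joined through the ring carbon next to the ring oxygen. The reaction as drawn is `C1CC1[NH2+:4][BH3-:3].C/[N:9]=[CH:8]/c1ccco1>>C1CC1[NH:4][BH2:3].C[NH:9][CH2:8]c1ccco1`. As drawn, from left to right, this step is a transfer of two hydrogens from an amine borane to an imine. The hydrogen H3 passes from boron to carbon: B3-H3 breaks and H3-C8 forms. The hydrogen H4 passes from one nitrogen to the other: H4-N4 breaks and H4-N9 forms. C8-N9 drops to a single bond. In the products, C8 now bears two hydrogens beside the furan ring, and N9 bears the former H4 beside its methyl group and C8. B3 is left with two hydrogens and N4 with one, and neither atom carries a formal charge now. The two barriers told here count from the separated molecules; in this class two molecules meet at the saddle point; all at B3LYP-D3(BJ)/def2-SVP, geometries and harmonic frequencies too, as ideal gases at 298.15 K and 1 atm each. To reach a free energy of activation the electronic barrier is corrected for zero-point energy, for thermal enthalpy and, through minus the temperature times its change, for entropy. This step shows 8.6 kcal/mol as electronic barrier and 17.8 kcal/mol in free energy, hence a correction of +9.2 kcal/mol. Two molecules become one unit at the saddle point, so free motion turns into vibration: the entropy term alone comes to +12.2 kcal/mol. +10.4 kcal/mol is the median correction over 122 of the class's steps, and +9.2 kcal/mol to +11.7 kcal/mol holds four in five of them; the step told here lies at the lower end of that range. On a further step of the class add 10.4 kcal/mol to the electronic barrier and keep a margin of 1.3 kcal/mol: that held in at least four of five counted steps. Here: 8.6 kcal/mol plus 10.4 kcal/mol makes 19.0 kcal/mol, against 17.8 kcal/mol computed: 1.2 kcal/mol apart, inside the margin. This step's electronic barrier is better taken from ωB97M-V/def2-TZVP, which on the same geometries gives 16.6 kcal/mol.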